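`CC[N+:6](=[CH2:7])[O-:9].FC(F)(F)[C:1]#[CH:3]>>CC[N:6]1[CH2:7][C:1](C(F)(F)F)=[CH:3][O:9]1`

`COC(=O)C[N+:6](=[CH2:7])[O-:9].FC(F)(F)[C:1]#[CH:3]>>COC(=O)C[N:6]1[CH2:7][C:1](C(F)(F)F)=[CH:3][O:9]1`

Taken from left to right as drawn, the one reaction is a 1,3-dipolar cycloaddition of a nitrone to an alkyne and so is the other.

The ethyl member and the (methoxycarbonyl)methyl member share one partner and one reacting frame. On each left-hand side stands the same alkyne, with the trifluoromethyl group on C1 and a hydrogen on C3, beside a nitrone in which the methylene end C7 is double-bonded to the positively charged N6, which also carries the negatively charged O9. Each right-hand side is one molecule, a ring of five atoms running N6, C7, C1, C3, O9. Two bonds stand on that side that the left-hand side does not have: C7-C1 and O9-C3. The double bond C7-N6 drops to a single bond, the triple bond C1-C3 appears as a double bond, and the formal charges on N6 and O9 are gone. The one group that is changed is the substituent on N6: an ethyl group in the ethyl member, a (methoxycarbonyl)methyl group in the (methoxycarbonyl)methyl member. On both sides of each reaction, that group stands directly on N6, an atom whose bonds change. In the (methoxycarbonyl)methyl member, a methylene carbon lies between N6 and the ester group.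

For both members the reaction energy is taken between the separate, relaxed molecules of the two sides, right-hand side less left-hand side; the structures of reactants and products were optimised once, in the gas phase, and both media use them; two reaction energies within 1.0 kcal/mol of each other are too close to call; otherwise the more negative one is named as the lower; only the medium changes; the reaction energies stay electronic and at B3LYP-D3(BJ)/def2-SVP. The ethyl member's reaction energy in the gas phase amounts to -58.1 kcal/mol, the (methoxycarbonyl)methyl member's to -61.8 kcal/mol; the two differ by 3.7 kcal/mol, with the (methoxycarbonyl)methyl member the lower. For the reaction energy in a conductor-like polarizable continuum model of toluene the calculation returns -55.9 kcal/mol for the ethyl member and -59.1 kcal/mol for the (methoxycarbonyl)methyl member: a difference of 3.2 kcal/mol, and the (methoxycarbonyl)methyl member lies lower. Run the (methoxycarbonyl)methyl member's reaction forwards and the ethyl member's backwards, on paper: the energy of that exchange is the (methoxycarbonyl)methyl member's reaction energy less the ethyl member's. Between the gas phase and the conductor-like model of toluene the shifts in reaction energy are +2.2 kcal/mol for the ethyl member, +2.7 kcal/mol for the (methoxycarbonyl)methyl member; the difference was -3.7 kcal/mol and becomes -3.2 kcal/mol: a change of 0.5 kcal/mol. The count for this class covers 301 pairs built from 307 reactions: signs aside, the median is 2.9 kcal/mol for a reaction energy's shift and 0.2 kcal/mol for a difference's change, and 0.5 kcal/mol bounds the change in eight pairs out of ten; 193 pairs can be ranked in the gas phase, and in the conductor-like model of toluene the ranking is unchanged in 183, reversed in none and lost, as too close, in 10; this pair was itself counted. Looking ahead to the next pair of this class, the difference in the gas phase is kept as the estimate in the conductor-like model of toluene, with 0.5 kcal/mol either way covering eight cases out of ten; the ranking is kept in 183 of 193 ranked pairs; the 0.2 kcal/mol of a difference compares with 2.9 kcal/mol for a reaction energy on its own: at least double; what is measured is the change of medium, not the error of the continuum model. The rule, applied to this pair, misses by 0.5 kcal/mol, within the 0.5 kcal/mol allowed; and the (methoxycarbonyl)methyl member keeps the lower reaction energy from the gas phase to the conductor-like model of toluene.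

How often such an estimate holds was counted on some computed cases of the class; for further cases it may hold less often.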